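On seeing `[H]/N=C(\N)N(C)N` and `CCNC`, the forecaster thought of a four-centre exchange in which the amine would add across the carbon-nitrogen double bond and hand over a saturated carbon where a hydrogen might have been expected. The forecaster pictured the migrating carbon as bound to both nitrogens at once, in the manner of a substitution from the front side. The forecaster reasoned that an alkyl group moved inside a small ring should cost more than a proton moved the same way, because the saturated carbon would overlap poorly with both nitrogens. The forecaster argued that the amino and methylated hydrazino groups would make the imine carbon a weaker target for the attacking nitrogen. The forecaster thought that the methyl group on the amine nitrogen would improve its nucleophilicity. The product was expected to offer hardly any driving force. From this the forecaster concluded that the barrier should be very high and that the transition state should be central. The forecaster pictured the migrating carbon about equally distant from its two nitrogens, and it reasoned that the bond from the amine nitrogen to the imine carbon would be only partly made there.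

The labelled reaction is `[H]/[N:8]=[C:5](\N)N(C)N.C[NH:4][CH2:2]C>>CN(N)[C:5](N)([NH:8][CH2:2]C)[NH:4]C`. Read off the drawn structures, N4-C5 forms, C2-N8 forms and C2-N4 breaks, while C5-N8, drawn double in the reactant, drops to a single bond in the product. The four atoms C5, N8, C2 and N4 make up the ring of the transition state, and the product is one molecule, `C[CH2:2][NH:8][C:5](N)([NH:4]C)N(C)N`, whose carbon C5 bears four nitrogens.

The geometry comes before the energies. The calculation gives lengths of 1.50 Å for N4-C5 and 2.32 Å for C2-N8 and 2.12 Å for C2-N4 at the transition state. For the electronic description, charges are IAO charges and bond orders are Wiberg bond orders in the IAO basis, at B3LYP-D3(BJ)/def2-SVP on the data set's geometries. On how much of its change each bond has made: N4-C5 stands at 89% of its change in bond order at the transition state, and C2-N4 stands at 61% of its change in bond order. The third bond of the exchange is the new link to the imine nitrogen: C2-N8 stands at 43% of its change in bond order. For the former double bond the calculation gives a C5-N8 bond order of 1.13. As an average, the three forming and breaking bonds have made 64% of their change in bond order on average. The two nitrogens of the ring carry, by the calculation, a charge of -0.69 e on N8 and a charge of -0.27 e on N4.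

The question of height needs a convention: what follows is electronic energy at B3LYP-D3/TZVP in the gas phase wherever nothing else is named, with each barrier counted from the separate reactants, each as the data set optimised it on its own. The saddle point and the energies, at B3LYP-D3/TZVP, come from the RGD1 data set, which assigned the saddle point to this reaction with a trained classifier and reports no path followed from it at a DFT level; ours, on the data set's geometries, are the bond orders and charges, at B3LYP-D3(BJ)/def2-SVP. For the forward direction the calculation gives a barrier in electronic energy at B3LYP-D3/TZVP in the gas phase (above the separate reactants, each as the data set optimised it on its own) that comes to 80.0 kcal/mol. Between the two sides it gives a 0.2 kcal/mol reaction energy in electronic energy at B3LYP-D3/TZVP in the gas phase (between the molecules of the two sides, each as the data set optimised it on its own). For the back reaction it gives a reverse barrier in electronic energy at B3LYP-D3/TZVP in the gas phase (above the product as the data set optimised it on its own) that comes to 79.8 kcal/mol.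

The verdicts can now be set down item by item. On the barrier: the blind forecast of 58.0 kcal/mol for the barrier in electronic energy at B3LYP-D3/TZVP in the gas phase (above the separate reactants, each as the data set optimised it on its own) lies 22.0 kcal/mol under the calculated value. On the position of the saddle point: the blind forecast that the transition state would be central does not hold: the saddle point is late. On the bond from the amine nitrogen to the imine carbon: the blind forecast of 1.75 Å for N4-C5 at the transition state is 0.25 Å longer than the calculated value. On the breaking bond: the forecast of 2.05 Å for C2-N4 is 0.07 Å shorter than the calculated value and counts as a hit.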